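`COC[C@@]1(C)C[C@@H:1]2[N:7]=[N:8][C@@:9]1(C)[N:6]=[N:4]2`

Student: When someone quotes "the barrier" of a step, how many different numbers can that be?

Tutor: Several, all of them correct for one and the same saddle point, so let us take a real case and begin with the molecule. Two bridgehead carbons, C1 and C9, are joined by three bridges. C1 carries a hydrogen and has a methylene group beside it in the carbon bridge. C9 carries a methyl group, and its neighbour in that bridge is a carbon bearing a methyl group and a methoxymethyl group. The other two bridges are pairs of nitrogen atoms, N7-N8 and N6-N4, each drawn with a double bond.

Here is the step as drawn: `COC[C@@]1(C)C[C@@H:1]2[N:7]=[N:8][C@@:9]1(C)[N:6]=[N:4]2>>COC[C@@]1(C)C[CH:1]=[N:7][N:8]=[C:9]1C.[N:4]#[N:6]`. As drawn, from left to right, this step is a retro-Diels-Alder loss of dinitrogen from the bicyclic adduct of an azine and an alkene. Reading the two sides, C9-N6 and N4-C1 break, and N6 and N4 leave as dinitrogen, with N6-N4 rising to a triple bond. In the remaining ring, C9-N8 rises to a double bond, C1-N7 rises to a double bond and N7-N8 drops to a single bond. That ring has six members in the product.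

Now three questions. How high is the saddle point? From which point is the height counted? What becomes of the number when the geometries stay and the method changes?

Unless something else is named, an energy here is an electronic energy at ωB97M-V/def2-TZVP on geometries from B3LYP-D3(BJ)/def2-SVP in the gas phase, and a barrier is counted from the reactant at its lowest located minimum. Counted in this way, the adduct faces a barrier in electronic energy above the reactant at its lowest located minimum at ωB97M-V/def2-TZVP//B3LYP-D3(BJ)/def2-SVP in the gas phase that comes to 12.8 kcal/mol. The left-hand side is a single molecule, so there are no separate partners to count from. The path's own end offers a second starting point, with a barrier in electronic energy above the minimum at the reactant end of the path at ωB97M-V/def2-TZVP//B3LYP-D3(BJ)/def2-SVP in the gas phase that comes to 12.8 kcal/mol.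

Next, the method. With the saddle point and the minima on both sides kept as optimised at B3LYP-D3(BJ)/def2-SVP, the barrier in electronic energy above the reactant at its lowest located minimum in the gas phase comes to 10.0 kcal/mol at B3LYP-D3(BJ)/def2-SVP, 9.6 kcal/mol at B3LYP/6-31G(d), 13.5 kcal/mol at PBE0-D3(BJ)/def2-SVP, 14.4 kcal/mol at ωB97X-D/def2-SVP and 12.8 kcal/mol at ωB97M-V/def2-TZVP. Each of these can also be set beside the method that produced the geometries. Set against B3LYP-D3(BJ)/def2-SVP, B3LYP/6-31G(d)//B3LYP-D3(BJ)/def2-SVP moves the barrier, counted from the reactant at its lowest located minimum, by 0.4 kcal/mol, which counts as about the same, both in electronic energy in the gas phase. Likewise, set against B3LYP-D3(BJ)/def2-SVP, PBE0-D3(BJ)/def2-SVP//B3LYP-D3(BJ)/def2-SVP raises the barrier, counted from the reactant at its lowest located minimum, by 3.5 kcal/mol, both in electronic energy in the gas phase. In the same way, set against B3LYP-D3(BJ)/def2-SVP, ωB97X-D/def2-SVP//B3LYP-D3(BJ)/def2-SVP raises the barrier, counted from the reactant at its lowest located minimum, by 4.4 kcal/mol, both in electronic energy in the gas phase.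

Last, where the step leads. The loss of dinitrogen shows a -37.5 kcal/mol reaction energy in electronic energy between the minima at the two ends of the path at ωB97M-V/def2-TZVP//B3LYP-D3(BJ)/def2-SVP in the gas phase. The step carries a -35.0 kcal/mol reaction energy in electronic energy between the minima at the two ends of the path at B3LYP-D3(BJ)/def2-SVP in the gas phase.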